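`Cl[C:2]([CH:8]=[CH2:4])=[CH2:7].O=C1C=CC(=O)[CH:5]=[C:3]1Cl`

Only the group on C2 changes in this series: chloro, trifluoromethyl, bromo, fluoro and methyl. The five dienes are `C=CC(=C)Cl`, `C=CC(=C)C(F)(F)F`, `C=CC(=C)Br`, `C=CC(=C)F` and `C=CC(=C)C`, and each meets the same quinone, `O=C1C=CC(=O)C(Cl)=C1`. With the chloro member as the example, the reaction reads `Cl[C:2]([CH:8]=[CH2:4])=[CH2:7].O=C1C=CC(=O)[CH:5]=[C:3]1Cl>>O=C1C=CC(=O)[C@@H:5]2[CH2:4][CH:8]=[C:2](Cl)[CH2:7][C@:3]12Cl`. All five members share this list of bond changes. Two bonds form, C4-C5 and C7-C3, and they close a ring of six atoms: C4, C5, C3, C7, C2 and C8. C4-C8, C2-C7 and C5-C3 each drop to a single bond, and C8-C2 rises to a double bond. At the transition state of every member, the reacting atoms form a ring of six atoms.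

In the diene, C2 is an inner carbon, bonded to C7 and C8. C7 is one methylene end, and C4, the other methylene end, is bonded to C8. C2 therefore stands one bond from C7 and two bonds from C4, and it forms no new bond itself. On the quinone, C3 carries a chlorine and C5 a hydrogen, and each of the two is bonded to a carbonyl carbon. In the product, the varied group is still on C2, now at the new double bond to C8, and C3 keeps its chlorine.

As drawn, the members fall into two sets. In the chloro, bromo and fluoro members, a halogen atom is bonded directly to C2. In the methyl and trifluoromethyl members, a carbon atom is bonded to C2, carrying three hydrogens in the one and three fluorines in the other. How high is the barrier in each member, and which other quantity changes from member to member along with it?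

For the energies that come next, unless something else is named, an energy here is an electronic energy at ωB97M-V/def2-TZVP on geometries from B3LYP-D3(BJ)/def2-SVP in the gas phase, and a barrier is counted from the separated molecules. The members are compared by their exo transition states, and the endo ones are left out. Taking one member from each set, the barrier in electronic energy above the separated molecules at ωB97M-V/def2-TZVP//B3LYP-D3(BJ)/def2-SVP in the gas phase for the chloro member, 18.2 kcal/mol, is higher than that for the trifluoromethyl member, 17.1 kcal/mol. Within the set with a halogen on C2, the barrier in electronic energy above the separated molecules at ωB97M-V/def2-TZVP//B3LYP-D3(BJ)/def2-SVP in the gas phase for the bromo member, 18.1 kcal/mol, and that for the fluoro member, 18.6 kcal/mol, are about the same. The methyl diene remains, and the calculation assigns it a barrier for the methyl member of 17.2 kcal/mol in electronic energy above the separated molecules at ωB97M-V/def2-TZVP//B3LYP-D3(BJ)/def2-SVP in the gas phase. The five barriers cover a range of 1.5 kcal/mol between the lowest and the highest value of the barrier in electronic energy above the separated molecules at ωB97M-V/def2-TZVP//B3LYP-D3(BJ)/def2-SVP in the gas phase in the series.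

Does the reaction energy change from member to member along with the barrier? Closing the ring with the chloro diene comes with a reaction energy of -46.1 kcal/mol in electronic energy between the separate, relaxed molecules of the two sides at ωB97M-V/def2-TZVP//B3LYP-D3(BJ)/def2-SVP in the gas phase for the chloro member. Beside it stands a reaction energy of -47.9 kcal/mol in electronic energy between the separate, relaxed molecules of the two sides at ωB97M-V/def2-TZVP//B3LYP-D3(BJ)/def2-SVP in the gas phase for the trifluoromethyl member. The bromo diene brings a reaction energy of -46.2 kcal/mol in electronic energy between the separate, relaxed molecules of the two sides at ωB97M-V/def2-TZVP//B3LYP-D3(BJ)/def2-SVP in the gas phase for the bromo member. With fluorine on C2 the calculation arrives at a reaction energy of -45.2 kcal/mol in electronic energy between the separate, relaxed molecules of the two sides at ωB97M-V/def2-TZVP//B3LYP-D3(BJ)/def2-SVP in the gas phase for the fluoro member. The methyl diene has a reaction energy of -47.0 kcal/mol in electronic energy between the separate, relaxed molecules of the two sides at ωB97M-V/def2-TZVP//B3LYP-D3(BJ)/def2-SVP in the gas phase for the methyl member.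

The next quantity is a length. The new bond C7-C3 begins at the direct neighbour of C2. How long is it at the transition state? In the three members with a halogen on C2, the optimised structures have a C7-C3 distance of 2.30 Å at the transition state of the chloro member, a C7-C3 distance of 2.31 Å at the transition state of the bromo member and a C7-C3 distance of 2.30 Å at the transition state of the fluoro member. The two members with a carbon atom bonded to C2 come out with a C7-C3 distance of 2.33 Å at the transition state of the methyl member and a C7-C3 distance of 2.33 Å at the transition state of the trifluoromethyl member.

A distance alone leaves open how much of each new bond exists at that point. For this question, by bond order is meant the Wiberg bond order in the IAO basis, at B3LYP-D3(BJ)/def2-SVP. How far has each of the two new bonds come? C4-C5 has made 39% of its change in bond order at the transition state of the chloro member, and C7-C3 has made 32% of its change in bond order. C4-C5 has made 41% of its change in bond order at the transition state of the trifluoromethyl member, and C7-C3 has made 30% of its change in bond order. C4-C5 has made 39% of its change in bond order at the transition state of the methyl member, and C7-C3 has made 31% of its change in bond order. For the two remaining halogen cases, on average the two forming bonds stand at 36% of their change in bond order at the transition state of the fluoro member, and on average the two forming bonds stand at 36% of their change in bond order at the transition state of the bromo member. Where on the path does the saddle point stand? The transition state is early in all five members.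

One quantity remains: how evenly do the bonds change? In the members with a halogen on C2, the transition states have a synchronicity of 0.90 at the transition state of the chloro member, a synchronicity of 0.90 at the transition state of the bromo member and a synchronicity of 0.90 at the transition state of the fluoro member. The two members with a carbon atom bonded to C2 have a synchronicity of 0.89 at the transition state of the methyl member and a synchronicity of 0.86 at the transition state of the trifluoromethyl member.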